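The hydrogen member: `C[C@@:5]12CC[C@@H:7]([N:3]=[N:2]1)[N:4]=[N:9]2>>C[C:5]1=[N:2][N:3]=[CH:7]CC1.[N:4]#[N:9]`

The dimethylcarbamoyl member: `CN(C)C(=O)[C@@H]1C[C@H:7]2[N:3]=[N:2][C@:5]1(C)[N:9]=[N:4]2>>CN(C)C(=O)[C@@H]1C[CH:7]=[N:3][N:2]=[C:5]1C.[N:4]#[N:9]`

The pair shown is made of two reactions of a single class: each time, from left to right as drawn, a retro-Diels-Alder loss of dinitrogen from the bridged adduct of an azine and an alkene or allene.

Common to both reactions is the reacting core. In the hydrogen member and the dimethylcarbamoyl member alike, the left-hand side is one bridged bicyclic molecule whose bridgehead carbons, C5 and C7, are joined by three bridges: N2 and N3, N9 and N4, and two ring carbons. C5 carries a methyl group. The right-hand side of each reaction holds two molecules: dinitrogen, made of N4 and N9, and a monocycle. That ring has six members, four of them carbon and two nitrogen. The bonds C5-N9 and N4-C7 are gone on the right-hand side. C5-N2 and C7-N3 are single bonds on the left-hand side and double bonds on the right-hand side; N3-N2 is double on the left and single on the right; N9-N4 is double on the left and triple on the right. The one changed group is the dimethylcarbamoyl group, which takes the place of a hydrogen atom on a carbon of the two-carbon bridge. That carbon is bonded to C5 on both sides of the reaction: the group sits next to an atom whose bonds change. The other carbon of the bridge, a methylene, lies between it and C7.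

One definition serves both members: right-hand side less left-hand side, taken between the separate, relaxed molecules of the two sides; the four numbers rest on the structures optimised in the gas phase; lower means more negative or less positive, and a lower member is named only where the two differ by more than 1.0 kcal/mol; neither the kind of energy nor the level changes: each number is an electronic reaction energy at B3LYP-D3(BJ)/def2-SVP.

In the gas phase the reaction energy of the hydrogen member is -32.3 kcal/mol and that of the dimethylcarbamoyl member -33.9 kcal/mol: a difference of 1.6 kcal/mol, and the dimethylcarbamoyl member lies lower.

The reaction energies in a conductor-like polarizable continuum model of acetonitrile are -32.8 kcal/mol (the hydrogen member) and -33.5 kcal/mol (the dimethylcarbamoyl member); the two differ by 0.7 kcal/mol: too close to call.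

The dimethylcarbamoyl member's reaction energy less the hydrogen member's equals the energy of an exchange on paper, in which the dimethylcarbamoyl member's reaction runs forwards and the hydrogen member's backwards.

Putting the conductor-like model of acetonitrile in place of the gas phase shifts the hydrogen member's reaction energy by -0.5 kcal/mol and the dimethylcarbamoyl member's by +0.4 kcal/mol; with its sign, the difference is -1.6 kcal/mol before and -0.7 kcal/mol after the change, 0.9 kcal/mol apart.

The count for this class covers 416 pairs built from 385 reactions: the median sizes are 2.4 kcal/mol for the shift of a reaction energy and 0.3 kcal/mol for the change of a difference; in eight pairs out of ten the change stays at 0.7 kcal/mol or less; of 191 pairs with a lower member in the gas phase, that member is still the lower in the conductor-like model of acetonitrile in 157, the other one in none, and the call is too close in 34; this pair is one of the pairs counted for the class.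

If a further pair from the class is to be judged, no correction is applied: the difference in the gas phase is taken over in the conductor-like model of acetonitrile, and eight times out of ten that misses by 0.7 kcal/mol or less; in 157 of the 191 ranked pairs the lower member stays the same; single reaction energies are shifted at least twice as much, 2.4 kcal/mol against 0.3 kcal/mol in the median; whether the continuum model is right in itself, these counts do not say.

In this pair the difference changes by 0.9 kcal/mol, outside the rule's 0.7 kcal/mol; the dimethylcarbamoyl member lies lower in the gas phase, while in the conductor-like model of acetonitrile no lower member can be named.

How often such an estimate holds was counted on some computed cases of the class; for further cases it may hold less often.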